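The nitrone `CC/[CH:6]=[N+:4](/C)[O-:3]` holds its reacting atoms in a row: O3, with a formal negative charge, is bonded to N4, with a formal positive charge, and N4 is double-bonded to C6. N4 also carries a methyl group, and C6 carries an ethyl group and one hydrogen. The alkene `CC(=O)[C:8](C)=[CH2:1]` has its double bond between C1 and C8. C1 is a methylene end with two hydrogens, while C8 bears a methyl group and an acetyl group and carries no hydrogen.

Taken as drawn, the reaction is `CC/[CH:6]=[N+:4](/C)[O-:3].CC(=O)[C:8](C)=[CH2:1]>>CC[C@H:6]1[N:4](C)[O:3][C@:8](C)(C(C)=O)[CH2:1]1`.

As drawn, from left to right, this step is a 1,3-dipolar cycloaddition of a nitrone to an alkene.

C6-C1 forms and O3-C8 forms, while C6-N4 drops to a single bond and C1-C8 drops to a single bond. The ring of the drawn product has five members: one oxygen, one nitrogen and three carbons. In that product C8 is bonded to O3, C1, the methyl group and the acetyl group, and C6 is bonded to N4, C1, the ethyl group and its hydrogen. N4 stays bonded to O3 and keeps its methyl group, and the formal charges of the nitrone are gone from the drawing. C6 and C8 are stereocentres in the product.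

The drawings leave open the course of the step along its path: the energy at each stage of the way and the sequence in which the new bonds appear. The calculated transition state has the endo shape, with the acetyl group as the reference group, and it is s-cis.

Unless something else is named, an energy here is an electronic energy at B3LYP-D3(BJ)/def2-SVP in the gas phase and a barrier is counted from the complex of the two partners. Bond orders are Wiberg bond orders in the IAO basis.

The atoms to look at are the pairs C6 and C1, and O3 and C8. The point at 2% of the stretch of the path in which the bonds change has an electronic energy at B3LYP-D3(BJ)/def2-SVP in the gas phase of 5.4 kcal/mol above the complex of the two partners, with 2.69 Å for C6-C1 (bond order 0.07), 2.67 Å for O3-C8 (0.04).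

Where does the transition state lie? 42% of the stretch of the path in which the bonds change lies before the transition state.

How high is that saddle point? The calculation gives a 12.9 kcal/mol barrier at B3LYP-D3(BJ)/def2-SVP in the gas phase, in electronic energy, above the complex of the two partners. Beside it stands a 17.2 kcal/mol barrier at ωB97M-V/def2-TZVP//B3LYP-D3(BJ)/def2-SVP in the gas phase, in electronic energy, above the complex of the two partners.

How far have the two forming bonds changed at the transition state? At the transition state the two forming bonds stand, on average, at 36% of their change in bond order; under 40% counts as early and over 60% as late, so it is early; the per cent of the stretch measures something else, the place on the way.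

Do C6-C1 and O3-C8 change together or one after the other? Along the path O3-C8 lags behind C6-C1. In numbers, C6-C1 is half changed at 43% of the stretch of the path in which the bonds change, and O3-C8 is half changed at 69% of that stretch. Along the path the bonds change in one stage.

Look again at C6-C1 and O3-C8. The point at 97% of the stretch of the path in which the bonds change has an electronic energy at B3LYP-D3(BJ)/def2-SVP in the gas phase of 9.1 kcal/mol below the complex of the two partners, with 1.56 Å for C6-C1 (bond order 0.96), 1.58 Å for O3-C8 (0.81).

From the point at 97% of that stretch the energy has 8.6 kcal/mol yet to fall to the minimum at the product end of the path. The step as a whole has a -17.7 kcal/mol reaction energy at B3LYP-D3(BJ)/def2-SVP in the gas phase, in electronic energy, between the minima at the two ends of the path.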